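`C/[N+:10]([CH2-:1])=[CH:9]\[C:3](C)=O.c1cncc([C:8]#[CH:5])c1`

When the group on C8 of the alkyne changes and all else stays the same, which computed quantity changes along with the barrier of this cycloaddition?

The reaction, drawn for the 3-pyridyl member, is `C/[N+:10]([CH2-:1])=[CH:9]\[C:3](C)=O.c1cncc([C:8]#[CH:5])c1>>C[N:10]1[CH2:1][C:8](c2cccnc2)=[CH:5][C@H:9]1[C:3](C)=O`. One partner is common to all five members, `C/[N+:10]([CH2-:1])=[CH:9]\[C:3](C)=O`. Its chain starts at the methylene carbon C1, which bears the formal negative charge, and passes through N10, which bears the formal positive charge and a methyl group. It ends at C9, a carbon doubly bonded to N10 that holds one hydrogen and an acetyl group attached through C3. The other partner here is a terminal alkyne, `c1cncc([C:8]#[CH:5])c1`, in which C5 bears a hydrogen and C8 bears the group that varies.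

Two new bonds form in the same step: C9-C5 and C1-C8. No bond breaks as drawn, C5-C8 drops from a triple to a double bond, and C9-N10 drops from a double to a single bond. The two ends of the chain close onto the two alkyne carbons, so a ring results. The product `C[C:3](=O)[C@@H:9]1[CH:5]=[C:8](c2cccnc2)[CH2:1][N:10]1C` holds a five-membered ring with one nitrogen atom and one double bond. Around that ring the atoms run N10, C1, C8, C5, C9 and back to N10. C1 becomes a ring methylene group, and C9 becomes a ring carbon that keeps the acetyl group and one hydrogen. N10 keeps its methyl group, and both formal charges of the chain are gone.

The four remaining alkynes are `[CH:5]#[C:8]C(F)(F)F`, `[CH:5]#[C:8]B(OC)OC`, `[CH:5]#[C:8]Br` and `[CH:5]#[C:8]Cl`, which carry the trifluoromethyl, dimethoxyboryl, bromo and chloro groups on C8. In every member the varied group is attached directly to C8, the alkyne carbon that bonds to C1, and in every product it stands on the ring double bond. C5, the carbon that bonds to C9, carries a hydrogen throughout. By the atom attached to C8, the members fall into three groups as drawn: carbon in the 3-pyridyl and trifluoromethyl members, boron in the dimethoxyboryl member, and a halogen atom in the bromo and chloro members. The 3-pyridyl group is a six-membered ring with one nitrogen atom, and one ring carbon separates that nitrogen from the carbon attached to C8. The boron of the dimethoxyboryl group carries two methoxy groups.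

How high is the barrier for each member? For the energies, here the level is ωB97M-V/def2-TZVP//B3LYP-D3(BJ)/def2-SVP in the gas phase, energies are told in electronic energy and a barrier is measured from the separated molecules, save where something else is named. Among the five, the lowest barrier in electronic energy above the separated molecules at ωB97M-V/def2-TZVP//B3LYP-D3(BJ)/def2-SVP in the gas phase in the series is -1.6 kcal/mol, for the trifluoromethyl member. Next comes a barrier of 0.1 kcal/mol in electronic energy above the separated molecules at ωB97M-V/def2-TZVP//B3LYP-D3(BJ)/def2-SVP in the gas phase for the dimethoxyboryl member. Of the two members with a halogen atom on C8, the barrier in electronic energy above the separated molecules at ωB97M-V/def2-TZVP//B3LYP-D3(BJ)/def2-SVP in the gas phase for the bromo member, 3.5 kcal/mol, and that for the chloro member, 4.3 kcal/mol, are about the same. Beside these stands a barrier of 4.6 kcal/mol in electronic energy above the separated molecules at ωB97M-V/def2-TZVP//B3LYP-D3(BJ)/def2-SVP in the gas phase for the 3-pyridyl member. The five values span a range of 6.2 kcal/mol between the lowest and the highest value of the barrier in electronic energy above the separated molecules at ωB97M-V/def2-TZVP//B3LYP-D3(BJ)/def2-SVP in the gas phase in the series. Next to it stands a range of 6.0 kcal/mol between the lowest and the highest value of the barrier in electronic energy above the separated molecules at B3LYP-D3(BJ)/def2-SVP in the gas phase in the series.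

How far have the two new bonds come at the saddle point? The bond orders are of Wiberg's kind, in the IAO basis, at B3LYP-D3(BJ)/def2-SVP. On that measure, the transition state is early in all five members. The two forming bonds have made 20% of their change in bond order on average at the transition state of the trifluoromethyl member, and the two forming bonds have made 20% of their change in bond order on average at the transition state of the bromo member. The two forming bonds have made 21% of their change in bond order on average at the transition state of the chloro member. The two forming bonds have made 25% of their change in bond order on average at the transition state of the 3-pyridyl member, and the two forming bonds have made 26% of their change in bond order on average at the transition state of the dimethoxyboryl member.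

How evenly do the two new bonds change? C1-C8 and C9-C5 are about equally far along at the transition state of the trifluoromethyl member, with a synchronicity of 0.96 at the transition state of the trifluoromethyl member. Elsewhere in the series stand a synchronicity of 0.86 at the transition state of the chloro member and a synchronicity of 0.87 at the transition state of the bromo member. The remaining values are a synchronicity of 0.90 at the transition state of the 3-pyridyl member and a synchronicity of 0.82 at the transition state of the dimethoxyboryl member.

Now the reaction energies. In rising order of the reaction energy in electronic energy between the separate, relaxed molecules of the two sides at ωB97M-V/def2-TZVP//B3LYP-D3(BJ)/def2-SVP in the gas phase: the trifluoromethyl member, -82.7 kcal/mol, and the chloro member, -82.6 kcal/mol, and the bromo member, -82.0 kcal/mol, about the same; the 3-pyridyl member, -75.6 kcal/mol; the dimethoxyboryl member, -69.9 kcal/mol. Does the reaction energy go along with the barrier among these members? Among the five members, in three of the six pairs that differ in both, the lower barrier in electronic energy above the separated molecules at ωB97M-V/def2-TZVP//B3LYP-D3(BJ)/def2-SVP in the gas phase goes with the lower reaction energy between the separate, relaxed molecules of the two sides, in the other three with the higher: the two do not go one way together; in two further pairs the barrier differs though the reaction energy does not.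

Now the distances of the two new bonds. In rising order of the length of C9-C5 at the transition state: the dimethoxyboryl member, 2.22 Å; the 3-pyridyl member, 2.31 Å; the trifluoromethyl member, 2.52 Å; the chloro member, 2.58 Å, and the bromo member, 2.59 Å, about the same. Does the C9-C5 distance at the transition state go along with the barrier? Among the five members, in five of the eight pairs that differ in both, the lower barrier in electronic energy above the separated molecules at ωB97M-V/def2-TZVP//B3LYP-D3(BJ)/def2-SVP in the gas phase goes with the shorter C9-C5 distance at the transition state, in the other three with the longer: the two do not go one way together.

The other new bond is C1-C8. The optimised structures have C1-C8 at 2.44 Å at the transition state of the dimethoxyboryl member, C1-C8 at 2.41 Å at the transition state of the trifluoromethyl member and C1-C8 at 2.40 Å at the transition state of the 3-pyridyl member. The two partners with a halogen atom have C1-C8 at 2.37 Å at the transition state of the bromo member and C1-C8 at 2.34 Å at the transition state of the chloro member. Does the C1-C8 distance at the transition state go along with the barrier? Among the five members, in every pair that differs in both, the lower barrier in electronic energy above the separated molecules at ωB97M-V/def2-TZVP//B3LYP-D3(BJ)/def2-SVP in the gas phase goes with the longer C1-C8 distance at the transition state; in three further pairs the barrier differs though that distance does not.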